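In `COC(=O)Oc1cc[c:9]([O:6]/[C:8](C)=[N:4]/C)cc1>>COC(=O)Oc1cc[c:9]([N:4](C)[C:8](C)=[O:6])cc1`, C9-N4 has to be made and C9-O6 has to be broken. The step drawn here, read from left to right, is a Chapman rearrangement. The reactant `C/[N:4]=[C:8](\C)[O:6][c:9]1ccc(OC(=O)OC)cc1` is an aryl imidate. Its imidate carbon, C8, carries a methyl group, a double bond to N4 and a single bond to O6. N4 carries a methyl group of its own and has no bond to the ring. O6 links C8 to C9, a carbon of the benzene ring, which makes O6, C8 and N4 a chain of three atoms with C9 bonded at one end and N4 free of the ring at the other. Para to C9 the ring bears a methyl carbonate group: a ring-bound oxygen leads to a carbonyl carbon, and that carbon carries a methoxy group. This group has no labelled atom, and none of its bonds changes between the two sides of the reaction. The four remaining ring carbons each bear one hydrogen. Reactant and product are isomers, and neither carries a formal charge. In the product `COC(=O)Oc1cc[c:9]([N:4](C)[C:8](C)=[O:6])cc1`, an aryl amide, C9-N4 is the new bond and C9-O6 is lost, while O6-C8 rises to a double bond and C8-N4 drops to a single bond. N4 now bears C9, C8 and its methyl group, which leaves it as the amide nitrogen, and C8 now bears O6 as its carbonyl oxygen beside its methyl group. Barriers from the reactant at its lowest located minimum, in electronic energy, in the gas phase, on geometries optimised at B3LYP-D3(BJ)/def2-SVP. This step's barrier reads 40.8 kcal/mol at B3LYP-D3(BJ)/def2-SVP and 41.0 kcal/mol at ωB97M-V/def2-TZVP, a move by +0.2 kcal/mol. In its class, 102 steps computed alike, the same change comes to +0.3 kcal/mol in the median and to between -0.8 kcal/mol and +1.2 kcal/mol in eight of ten: this step lies inside that span. A small median move, +0.3 kcal/mol: on a next step of this class computed alike allow for 1.1 kcal/mol around the barrier at B3LYP-D3(BJ)/def2-SVP with the median added: so near the sum came to the barrier at ωB97M-V/def2-TZVP in eight of ten or more of these steps. Tried on this step: 41.1 kcal/mol expected, 41.0 kcal/mol found at ωB97M-V/def2-TZVP: off by 0.1 kcal/mol, inside the allowance.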